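Notes to self on one cycloaddition with four outcomes. What the paths share comes before anything else. All four start from the same two molecules, the diene `C/[CH:5]=[CH:6]/[CH:9]=[CH2:8]` and the ester `COC(=O)[CH:7]=[CH2:4]`. In all four, the reacting atoms form a ring of six atoms at the transition state, and the diene is s-cis there. The diene's two ends are C8, a methylene end, and C5, which carries the methyl group. The two carbons of the other partner are C4, a methylene end, and C7, which carries the ester group. Two carbon-carbon bonds form on every path. The rest of the bookkeeping is common as well: C9-C6 rises to a double bond, while C8-C9, C6-C5 and C4-C7 each drop to a single bond.

Now the fork, and it comes in two parts. The first part is the pairing of the ends. On the ortho paths, C8-C4 and C5-C7 form, and the methyl and ester carbons end up as ring neighbours. On the meta paths, C8-C7 and C5-C4 form, and C4 stands between those two carbons in the ring. The second part is the shape. Each pairing has an exo path and an endo path, and these two make the same bonds but lead to different stereoisomers. Ortho gives `COC(=O)[C@H]1CCC=C[C@@H]1C` by the exo path and `COC(=O)[C@H]1CCC=C[C@H]1C` by the endo path. Meta gives `COC(=O)[C@H]1CC=C[C@H](C)C1` by the exo path and `COC(=O)[C@@H]1CC=C[C@H](C)C1` by the endo path.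

Open questions: how far has each new bond come at each transition state, how high is each barrier, and does the pairing or the shape separate the four paths?

Before going through the bonds, a note on terms: the charges are IAO charges and the bond orders are of Wiberg's kind, in the IAO basis, at B3LYP-D3(BJ)/def2-SVP.

Take the exo ortho path, with its new bonds C8-C4 and C5-C7. C8-C4 has made 46% of its change in bond order at the transition state of the exo ortho path, and C5-C7 has made 25% of its change in bond order. Now for the heights: barriers are counted from the separated molecules; unless something else is named they are given in electronic energy, in the gas phase, at ωB97M-V/def2-TZVP//B3LYP-D3(BJ)/def2-SVP. The calculation gives a 16.5 kcal/mol barrier in electronic energy above the separated molecules at ωB97M-V/def2-TZVP//B3LYP-D3(BJ)/def2-SVP in the gas phase on the exo ortho path.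

The endo ortho path makes the same pair of bonds. C8-C4 has made 46% of its change in bond order at the transition state of the endo ortho path, and C5-C7 has made 25% of its change in bond order. Next comes a 16.2 kcal/mol barrier in electronic energy above the separated molecules at ωB97M-V/def2-TZVP//B3LYP-D3(BJ)/def2-SVP in the gas phase on the endo ortho path.

Over to the meta pairing, with C8-C7 and C5-C4 as the new bonds. C8-C7 has made 30% of its change in bond order at the transition state of the exo meta path, and C5-C4 has made 41% of its change in bond order. This path has a 17.5 kcal/mol barrier in electronic energy above the separated molecules at ωB97M-V/def2-TZVP//B3LYP-D3(BJ)/def2-SVP in the gas phase on the exo meta path.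

The endo meta path remains. C8-C7 has made 28% of its change in bond order at the transition state of the endo meta path, and C5-C4 has made 41% of its change in bond order. Here the calculation arrives at a 17.3 kcal/mol barrier in electronic energy above the separated molecules at ωB97M-V/def2-TZVP//B3LYP-D3(BJ)/def2-SVP in the gas phase on the endo meta path.

Now the four side by side, beginning with the two ortho paths. For this pair, the barrier in electronic energy above the separated molecules at ωB97M-V/def2-TZVP//B3LYP-D3(BJ)/def2-SVP in the gas phase of the endo ortho path and that of the exo ortho path lie 0.3 kcal/mol apart, which counts as about the same. The endo ortho path and the exo ortho path lie too close to name a winner. Across the pairing, within the endo shape, the barrier in electronic energy above the separated molecules at ωB97M-V/def2-TZVP//B3LYP-D3(BJ)/def2-SVP in the gas phase on the endo ortho path, 16.2 kcal/mol, is lower than that on the endo meta path, 17.3 kcal/mol. Across both pairing and shape, the barrier in electronic energy above the separated molecules at ωB97M-V/def2-TZVP//B3LYP-D3(BJ)/def2-SVP in the gas phase on the exo meta path, 17.5 kcal/mol, is higher than that on the endo ortho path, 16.2 kcal/mol. The whole series spans a range of 1.3 kcal/mol between the lowest and the highest value of the barrier in electronic energy above the separated molecules at ωB97M-V/def2-TZVP//B3LYP-D3(BJ)/def2-SVP in the gas phase in the series.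

What sets the transition states apart? Within the ortho pairing, which of the two new bonds has come further? On the exo side, at the transition state of the exo ortho path, C8-C4 is further along than C5-C7. On the endo side, at the transition state of the endo ortho path, C8-C4 is further along than C5-C7. And where do these structures stand along their paths? In the calculation, the transition state is early in all four paths.

Last, the far side of the barriers, the four products. Here the order is this: in rising order of the reaction energy in electronic energy between the separate, relaxed molecules of the two sides at ωB97M-V/def2-TZVP//B3LYP-D3(BJ)/def2-SVP in the gas phase: the exo ortho path, -45.5 kcal/mol, and the endo meta path, -45.2 kcal/mol, and the endo ortho path, -44.9 kcal/mol, and the exo meta path, -44.9 kcal/mol, about the same.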